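The step as drawn is `N#Cc1ccc[c:6](=[O:4])[nH:9]1.[OH2:2]>>N#Cc1ccc[c:6]([OH:4])[n:9]1.[OH2:2]`. C6 carries O4 as a carbonyl oxygen and is bonded to N9 in the six-membered ring. N9 carries H9, and the ring carbon on the other side of N9 carries the cyano group.

The step drawn here, read from left to right, is a tautomerisation by a 1,3-proton shift over one relay molecule.

Partner A is `N#Cc1ccc[c:6](=[O:4])[nH:9]1`, which bears O4, C6, H9 and N9, and partner B is `[OH2:2]`, which bears H2 and O2.

Reading the two sides of the drawing against each other, H9-N9 and O2-H2 break, H9-O2 and O4-H2 form, and C6-O4 drops to a single bond. H9 passes to O2, and H2 passes to O4. The drawing leaves several questions open. Do the two hydrogens move in one stretch of the path, or does an intermediate lie between them? How is the cost shared between the partners?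

Which pair of orbitals faces the narrower gap as the partners meet? The gap from the HOMO of partner A to the LUMO of partner B at B3LYP-D3(BJ)/ma-def2-SVP (with p functions on hydrogen), 8.1 eV, is larger than the gap from the HOMO of partner B to the LUMO of partner A at B3LYP-D3(BJ)/ma-def2-SVP (with p functions on hydrogen), 6.3 eV.

How long are the four bonds at the saddle point? The optimised structure has lengths of 1.16 Å for H9-O2 and 1.35 Å for O4-H2 and 1.37 Å for H9-N9 and 1.12 Å for O2-H2 at the transition state, with a single imaginary frequency of 1303i cm-1.

Which motion does that mode carry? H9-N9 makes up 39% of the stretching of the four forming and breaking bonds in the imaginary mode, and H9-O2 makes up 31% of the stretching of the four forming and breaking bonds in the imaginary mode.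

By bond order is meant the Wiberg bond order in the IAO basis, by charge the IAO charge, at B3LYP-D3(BJ)/ma-def2-SVP (with p functions on hydrogen).

How far has each bond come? H9-O2 stands at 58% of its change in bond order at the transition state, and H9-N9 stands at 57% of its change in bond order.

And the two bonds at H2? O4-H2 stands at 38% of its change in bond order, and O2-H2 stands at 37% of its change in bond order. Along the path O4-H2 and O2-H2 change together, and at the transition state, O4-H2 and O2-H2 are about equally far along. Across the two hydrogens, at the transition state, H9-O2 is further along than O4-H2.

What of the carbonyl bond? The saddle point has C6-O4 with a bond order of 1.33 at the transition state.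

Where does this structure lie between the two ends? The four forming and breaking bonds have made 48% of their change in bond order on average; the transition state is central, with a synchronicity of 0.86 at the transition state.

Does an intermediate interrupt the path? The path has a single stage.

The question of cost comes next. What follows is free energy (harmonic, 1 M) at ωB97M-V/def2-TZVP on geometries from B3LYP-D3(BJ)/ma-def2-SVP (with p functions on hydrogen) in a conductor-like polarizable continuum model of water, with each barrier counted from the complex of the two partners, wherever nothing else is named; the geometries were optimised in that medium too.

What does it take to bend each partner into its shape at the saddle point? The electronic distortion energy of partner B at B3LYP-D3(BJ)/ma-def2-SVP (with p functions on hydrogen) in a conductor-like polarizable continuum model of water, 10.8 kcal/mol, is smaller than that of partner A, 37.2 kcal/mol. Against this distortion stands an electronic interaction energy of -40.2 kcal/mol between the two distorted partners at the transition state at B3LYP-D3(BJ)/ma-def2-SVP (with p functions on hydrogen) in a conductor-like polarizable continuum model of water.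

How high is the barrier? The calculation gives a barrier of 11.9 kcal/mol at ωB97M-V/def2-TZVP//B3LYP-D3(BJ)/ma-def2-SVP (with p functions on hydrogen) in a conductor-like polarizable continuum model of water, in free energy (harmonic, 1 M), above the complex of the two partners.

Where does the step end? It closes with a reaction energy of -0.6 kcal/mol at ωB97M-V/def2-TZVP//B3LYP-D3(BJ)/ma-def2-SVP (with p functions on hydrogen) in a conductor-like polarizable continuum model of water, in free energy (harmonic, 1 M), between the minima at the two ends of the path.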